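`c1ccc([N-:7][N+:4]#[CH:8])cc1.C[C:3]#[C:5]c1ccoc1`

Two bonds have to be made, C8-C5 and N7-C3, and no bond is broken outright: `c1ccc([N-:7][N+:4]#[CH:8])cc1.C[C:3]#[C:5]c1ccoc1>>C[c:3]1[n:7](-c2ccccc2)[n:4][cH:8][c:5]1-c1ccoc1`. The step drawn here, read from left to right, is a 1,3-dipolar cycloaddition of a nitrile imine to an alkyne. The nitrile imine `[CH:8]#[N+:4][N-:7]c1ccccc1` is an open chain of three heavy atoms, C8, N4 and N7. C8 carries one hydrogen and is joined to N4 by a triple bond as drawn. N4 bears the formal positive charge and N7 the formal negative charge, and N7 also bears a phenyl ring. The alkyne `C[C:3]#[C:5]c1ccoc1` is an internal one, its triple bond joining C3 and C5. C3 carries a methyl group. C5 carries a furan ring, attached through a ring carbon that has no bond to the ring oxygen. The new bond C8-C5 links the hydrogen-bearing end of the chain to the furan-bearing alkyne carbon, and the new bond N7-C3 links the phenyl-bearing nitrogen to the methyl-bearing alkyne carbon. The product `C[c:3]1[c:5](-c2ccoc2)[cH:8][n:4][n:7]1-c1ccccc1` is a pyrazole with five ring atoms, C3, N7, N4, C8 and C5 in that order, and it carries no formal charge. Its two nitrogens are adjacent: N7 bears the phenyl ring, and N4 bears no substituent. The triple bonds C8-N4 and C5-C3 of the two reactants appear in it as ring bonds. The zero of every barrier is the separated molecules; barriers are told in electronic energy, at B3LYP-D3(BJ)/def2-SVP; every structure stays as optimised in the gas phase; a solvent model changes the energy alone. For this step the calculation gives a barrier of 7.4 kcal/mol in the gas phase and of 8.4 kcal/mol in a conductor-like polarizable continuum model of toluene: the change of medium shifts the barrier by +1.0 kcal/mol. Across the 341 steps counted in this class, eight of ten shifts lie from +0.8 kcal/mol to +1.7 kcal/mol, around a median of +1.2 kcal/mol; this step belongs to those counted and lies within that span. When a further step of the class is taken up, to get the barrier in the conductor-like model of toluene, add 1.2 kcal/mol to the one in the gas phase, the margin being 0.5 kcal/mol (so far does the span reach from its median); such a margin leaves the continuum model's own error aside. On the present step 7.4 kcal/mol plus 1.2 kcal/mol comes out at 8.6 kcal/mol, and the calculation in the conductor-like model of toluene has 8.4 kcal/mol; the gap, 0.2 kcal/mol, lies inside the margin; the barrier in the gas phase, left as it is, lies 1.0 kcal/mol from the value computed in the conductor-like model of toluene.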